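The part that moves is the bond from a carbonyl carbon to its amide nitrogen, and you asked what it costs to spin that bond in these molecules.

A neural network potential named OrbMol v2 supplied structures and energies.

Here is the first, case A: `Cc1ccc(-c2cncc([C:2]([NH:3][c:1]3c(C)cccc3Cl)=[O:4])c2)cc1`. Its carbonyl carbon C2 sits on a pyridine ring, and that ring also carries a methyl-bearing phenyl ring. Its nitrogen N3 holds the hydrogen H3 and the ring carbon C1 of a phenyl ring with a methyl group on one ortho position and a chlorine atom on the other.

The second is case B: `CC(C)[C@H](C(=O)Nc1ccc(-c2cccc3onc(N)c23)cc1)[C:9]([NH:7][c:6]1ccc(F)cc1)=[O:8]`. Here C9 is bonded to a saturated carbon bearing an isopropyl group and a second amide, and that amide leads out through a phenyl ring to an aminobenzisoxazole. N7 holds H7 and C6 of a phenyl ring with a fluorine atom para to the nitrogen, and both ortho positions of that ring hold hydrogen.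

The third is case C: `COc1ccc(-c2cccc3n[c:14]([N:13]([C:11](=[O:12])[CH:16]4CC4)[CH3:15])nn23)cc1`. Here C11 is bonded to C16, a carbon of a cyclopropane ring. N13 holds the methyl carbon C15 together with C14 of a fused triazolopyridine, which carries a methoxyphenyl ring on its pyridine part. Cases A and B keep a hydrogen on the nitrogen, while case C has a methyl group there.

Each shows a rotation about the carbon-nitrogen bond in an N-aryl amide.

Start by watching which nitrogen substituent faces the carbonyl oxygen. In the first minimum C1 of case A stands on the side of O4, and in the second minimum H3 does. In the first minimum C6 of case B stands on the side of O8, and in the second minimum H7 does. C15 and C14 of case C trade places: C15 is on the side of O12 in the first minimum, C14 in the second minimum.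

Now follow the axis itself from end to end. In the first minimum C2-N3 of case A is 1.37 Å, at the saddle point 1.45 Å, in the second minimum 1.37 Å. C9-N7 of case B moves from 1.36 Å through 1.44 Å at the transition state to 1.36 Å. C11-N13 of case C goes from 1.40 Å in the first minimum to 1.45 Å at the saddle and to 1.39 Å in the second minimum.

Then look at the bonds one step out from the axis. A turn about N3-C1 of case A comes with the motion. N7-C6 of case B turns as well on the way. C14-N13 of case C turns as well on the way. A turn about C11-C16 of case C comes with the motion.

How, then, do the barriers rank?

Values are gas-phase electronic energy, measured from the starting minimum.

The calculation returns a climb of 15.5 kcal/mol to the saddle point for case A and a barrier of 20.6 kcal/mol for case B. Beside them stands a barrier of 10.4 kcal/mol for case C.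

A single starting conformer stands behind each barrier.

The far ends of the steps belong in the picture too. The step of case A ends 2.4 kcal/mol above its start. The end minus the start of case B is 0.9 kcal/mol, too little to call one the lower. The second minimum of case C sits 6.6 kcal/mol above the first.

The potential mimics ωB97M-V/def2-TZVPD.

Take these figures as belonging to the drawings above.

A single transition state was found per molecule, and more may exist.

Look back once at the outer parts of the drawings, with the pyridine, the second amide and the triazolopyridine.

The molecules differ in more than the groups beside the axis.

With all of that in hand, here is the answer to your question.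

The barriers rise in the order case C, case A, case B.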